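The left side is `CS[C:4]([O:6][CH2:8][C:2](Cl)=[CH2:3])=[S:9]`: C4 is a thiocarbonyl carbon with a double bond to S9, a methylsulfanyl group, and a link through O6 to the allylic methylene C8, and next to C8 stands C2, which bears a chlorine atom and a double bond to the terminal methylene C3. The right side is `CS[C:4](=[O:6])[S:9][CH2:3][C:2](Cl)=[CH2:8]`, an isomer of it and a carbonyl compound, with the chlorinated allyl unit on sulfur. As drawn, from left to right, this step is a [3,3] rearrangement of an O-allylic thiono compound to the S-allylic thiolo compound, drawn as one step. S9-C3 is the new bond on the product side, joining the thiocarbonyl sulfur to the terminal methylene carbon of the alkene. O6-C8 is gone, and with it the link between the oxygen and the allyl unit. C4-O6 rises to a double bond and S9-C4 drops to a single bond. In the allyl unit, C8-C2 rises to a double bond and C2-C3 drops to a single bond. On the right, C8 is the terminal methylene and C3 the methylene on sulfur. The geometries, the harmonic frequencies and the energies all come from one level, B3LYP-D3(BJ)/def2-SVP in the gas phase; each reaction energy is the difference between the reactant and the product, each at its lowest located minimum: what the product side has, less what the reactant side has; throughout this class one molecule becomes another; 298.15 K, every species an ideal gas at 1 atm. The electronic reaction energy of this step, -18.1 kcal/mol, becomes -19.5 kcal/mol in free energy: the correction amounts to -1.4 kcal/mol. The number of molecules stays the same, so translation and nearly all rotation carry over: the entropy term alone comes to -0.9 kcal/mol; beside the entropy term stands -0.5 kcal/mol of zero-point energy and thermal enthalpy. Taking every class together, over 14,077 computed steps in which one molecule becomes another, none larger than 26 non-hydrogen atoms, the middle one of the corrections is 0.0 kcal/mol; four in five stay between -1.7 kcal/mol and +2.8 kcal/mol; a step of an unknown class can go by its electronic reaction energy alone, give or take 2.8 kcal/mol. Within the class, over 344 counted steps, the correction has its median at -1.0 kcal/mol; -1.8 kcal/mol to -0.2 kcal/mol holds four of five; this step's own correction lies inside that range. The reaction energy in free energy of a further step of this class is estimated by its electronic reaction energy less 1.0 kcal/mol, the margin being 0.8 kcal/mol, as far as that range reaches from the median; both margins are on the correction between the two kinds of energy, neither on the level's own error. This step by the coarser rule: -18.1 kcal/mol unchanged, against -19.5 kcal/mol from the calculation, a gap of 1.4 kcal/mol, inside that rule's margin of 2.8 kcal/mol. The class's rule on this step: -18.1 kcal/mol less 1.0 kcal/mol gives -19.1 kcal/mol, 0.4 kcal/mol from the computed -19.5 kcal/mol, inside the class's margin of 0.8 kcal/mol; on this step the class's rule is the closer of the two.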